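`CC(C)(C)[C:8]#[C:3][CH2:7][S:9][CH:4]=[CH2:1]`

A: A tert-butyl group sits on C8, one end of the alkyne, and a methylene, C7, sits on the other end, C3. That methylene carries S9, and S9 carries a vinyl group with C1 as its terminal methylene. The step as drawn: `CC(C)(C)[C:8]#[C:3][CH2:7][S:9][CH:4]=[CH2:1]>>CC(C)(C)[C:8]([CH2:1][CH:4]=[S:9])=[C:3]=[CH2:7]`

B: Which bonds change?

A: C1-C8 forms and S9-C7 breaks. C1-C4 drops to a single bond and C3-C8 drops to a double bond, while C4-S9 and C7-C3 each rise to a double bond. At the transition state the reacting atoms form a ring of six atoms.

B: What do we call it?

A: The step drawn here, read from left to right, is a propargyl Claisen-type [3,3]-sigmatropic rearrangement to an allene.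

B: What would one expect for the barrier from the structures alone?

A: The forecaster reasoned that the linear alkyne must bend to reach the cyclic geometry. It thought that forming the allene would cost energy. It argued that the weak, long carbon-sulfur bond should ease the shift against an oxygen analogue. The tert-butyl group on C8 should raise the barrier slightly.

B: And the energy balance of the step?

A: The forecaster reasoned that the step trades a carbon-sulfur single bond and an alkyne pi bond for a carbon-carbon single bond and a carbon-sulfur pi bond. It thought the strong new carbon-carbon bond would favour the product. It judged the thioaldehyde pi bond weak and the allene costly. It concluded that the step should release energy.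

B: How high is the barrier in the calculation?

A: Energies are given in electronic energy at ωB97M-V/def2-TZVP//B3LYP-D3(BJ)/def2-SVP in the gas phase and a barrier is counted from the reactant at its lowest located minimum, unless something else is named. The calculation gives a barrier that comes to 28.3 kcal/mol above the reactant at its lowest located minimum, in electronic energy at ωB97M-V/def2-TZVP//B3LYP-D3(BJ)/def2-SVP in the gas phase. The blind forecast of 28.0 kcal/mol for the barrier in electronic energy above the reactant at its lowest located minimum at ωB97M-V/def2-TZVP//B3LYP-D3(BJ)/def2-SVP in the gas phase lies 0.3 kcal/mol under the calculated value and counts as a hit.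

B: With zero-point energy?

A: That correction yields a barrier that comes to 27.8 kcal/mol above the reactant at its lowest located minimum, in electronic energy with zero-point energy at ωB97M-V/def2-TZVP//B3LYP-D3(BJ)/def2-SVP in the gas phase.

B: And enthalpy?

A: The enthalpy of activation is the heat content of the saddle point minus that of the reactant, with vibrational energy included. Here the saddle point stands at a barrier that comes to 27.0 kcal/mol above the reactant at its lowest located minimum, in enthalpy at ωB97M-V/def2-TZVP//B3LYP-D3(BJ)/def2-SVP in the gas phase.

B: Free energy?

A: The harmonic form has a barrier that comes to 31.3 kcal/mol above the reactant at its lowest located minimum, in free energy (harmonic, 1 atm) at ωB97M-V/def2-TZVP//B3LYP-D3(BJ)/def2-SVP in the gas phase.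

B: What about the low modes?

A: Their treatment yields a barrier that comes to 29.7 kcal/mol above the reactant at its lowest located minimum, in free energy (low modes after Grimme, 1 atm) at ωB97M-V/def2-TZVP//B3LYP-D3(BJ)/def2-SVP in the gas phase.

B: Then the standard state.

A: The molar harmonic form shows a barrier that comes to 31.3 kcal/mol above the reactant at its lowest located minimum, in free energy (harmonic, 1 M) at ωB97M-V/def2-TZVP//B3LYP-D3(BJ)/def2-SVP in the gas phase. The molar low-mode form shows a barrier that comes to 29.7 kcal/mol above the reactant at its lowest located minimum, in free energy (low modes after Grimme, 1 M) at ωB97M-V/def2-TZVP//B3LYP-D3(BJ)/def2-SVP in the gas phase.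

B: Where does the step lead?

A: The path ends with a reaction energy that comes to -5.9 kcal/mol between the minima at the two ends of the path, in electronic energy at B3LYP-D3(BJ)/def2-SVP in the gas phase. Next stands a reaction energy that comes to -3.2 kcal/mol between the minima at the two ends of the path, in electronic energy at ωB97M-V/def2-TZVP//B3LYP-D3(BJ)/def2-SVP in the gas phase. Last comes a reaction energy that comes to -2.8 kcal/mol between the reactant and the product, each at its lowest located minimum, in electronic energy at ωB97M-V/def2-TZVP//B3LYP-D3(BJ)/def2-SVP in the gas phase. The blind forecast of -5.0 kcal/mol for the reaction energy in electronic energy between the reactant and the product, each at its lowest located minimum at ωB97M-V/def2-TZVP//B3LYP-D3(BJ)/def2-SVP in the gas phase lies 2.2 kcal/mol under the calculated value.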